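How far does the barrier of this ring closure move between two kinds of calculation, and what do I allow for on a next step of its class?

Take the reaction as drawn and look at the groups on its reacting atoms: `COC(=O)[C:2](/[CH:8]=[N:3]/c1ccccc1Cl)=[N+:1]=[N-:7]>>COC(=O)[c:2]1[cH:8][n:3](-c2ccccc2Cl)[n:7][n:1]1`. As drawn, from left to right, this step is a ring closure of an alpha-diazoimine to a 1,2,3-triazole.

On the left stands one open-chain molecule, and no second molecule takes part. C2 is the diazo carbon: it carries the methyl ester group and is double-bonded to N1, which is double-bonded in turn to N7. N1 bears the formal positive charge and N7 the formal negative charge, and N7 is the end of the chain, with no substituent. The other neighbour of C2 is C8, a carbon bearing one hydrogen, and C8 is double-bonded to N3. N3 is the imine nitrogen, and it carries the ortho-chlorophenyl group. That aryl ring and its chlorine take part in no bond that changes.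

Now read along the chain: N7, N1, C2, C8, N3. A bond between its two ends closes a ring, and N3-N7 is that bond, the one that forms as drawn. C8-C2, a single bond on the left, gains double-bond character, and N3-C8 and C2-N1 each drop to a single bond. The product is a neutral five-membered ring with three adjacent nitrogens, and both formal charges are gone. In it, C2 bears the ester group, C8 its hydrogen and N3 the ortho-chlorophenyl group.

Both barriers are electronic energies in the gas phase, counted from the reactant at its lowest located minimum, on geometries from B3LYP-D3(BJ)/def2-SVP. From B3LYP/def2-SVP to B3LYP-D3(BJ)/def2-SVP this step's barrier goes from 8.1 kcal/mol to 7.0 kcal/mol: by -1.1 kcal/mol. The 65 steps of its class computed alike show -0.6 kcal/mol in the median for that change, eight of ten between -1.0 kcal/mol and +0.2 kcal/mol: this step lies under the lower end of that span. A next step of this class computed alike: its barrier at B3LYP/def2-SVP plus the class's median, give or take 0.8 kcal/mol, is what to expect at B3LYP-D3(BJ)/def2-SVP: it held in eight of ten or more of these steps. For this step too the sum came within the allowance: 7.5 kcal/mol, 0.5 kcal/mol from its barrier at B3LYP-D3(BJ)/def2-SVP; that allowance is the span's longer side: a step can lie beyond the nearer end of the span and within the allowance; without the median added the miss is 1.1 kcal/mol; this step is itself among the 65 steps counted.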